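`C[C:7](Cl)=[C:5]=O.C[C:3](Cl)=[C:4]=O`

The forecaster could see the structures, the bonds that change, the level and the medium, and it could see no number from the calculation. The drawing shows two copies of one ketene: a carbon bearing a methyl group and a chlorine atom, doubly bonded to a carbon that is itself doubly bonded to oxygen. Of these, partner A is `CC(Cl)=C=O`, which bears C5 and C7, and partner B is `CC(Cl)=C=O`, which bears C3 and C4. The new bonds are C7-C4 and C5-C3, and each joins a substituted carbon of one molecule to the carbonyl carbon of the other. C7-C5 and C3-C4 drop to a single bond. The product is a four-membered ring with its two ketone groups on opposite corners. The drawing leaves open how far each new bond has come at the saddle point and what the climb costs.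

What could be reasoned from the structures alone? The forecaster reasoned that the substituted end of each molecule would act as the nucleophile and the carbonyl carbon as the electrophile. It expected a polar first contact, with one terminal carbon attacking the central carbon of the other molecule. The forecaster expected C5-C3 to be the advanced bond at the saddle point, and it expected C7-C4 to stay long and close only past the ridge. The forecaster judged that the transition state would stand midway, because one bond would be largely formed and the other barely begun. The forecaster reasoned that the barrier had to pay for uniting two molecules and for turning two cumulenes into a four-membered ring. It expected the polar character and the chlorine atoms to keep that price from being prohibitive.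

Where does the first of the named bonds stand at the saddle point? The calculation locates this point with a single imaginary frequency of 340i cm-1. The optimised structure has C7-C4 at 1.94 Å at the transition state. The forecast of 2.60 Å for C7-C4 is 0.66 Å longer than the calculated value.

And the second bond? The same structure has C5-C3 at 2.99 Å. The forecast of 1.95 Å for C5-C3 is 1.04 Å shorter than the calculated value. For scale, the calculation has C7-C4 at 1.56 Å at the product end of the path and C5-C3 at 1.55 Å.

How far has the bonding itself come? Bond orders are Wiberg bond orders in the IAO basis and charges are IAO charges, at B3LYP-D3(BJ)/def2-SVP. The forming bonds carry a bond order of 0.45 for C7-C4 at the transition state and a bond order of 0.03 for C5-C3. The bonds drawn double in the partners carry a bond order of 1.31 for C7-C5 and a bond order of 1.56 for C3-C4. C7-C4 stands at 50% of its change in bond order, and C5-C3 stands at 3% of its change in bond order. The two forming bonds have made 27% of their change in bond order on average. The blind forecast that the transition state would be central does not hold: the transition state is early.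

Which bond carries the motion across the saddle point? C7-C4 makes up 92% of the stretching of the two forming bonds in the imaginary mode, and C5-C3 makes up 8% of the stretching of the two forming bonds in the imaginary mode.

Does charge pass between the two molecules on the way up? Partner A has given up 0.32 e of charge at the transition state, and partner B has taken up 0.32 e of charge at the transition state. Partner A shows C5 with a charge of 0.41 e at the reactant end of the path and C5 with a charge of 0.51 e at the transition state. Partner B shows C4 with a charge of 0.41 e at the reactant end of the path and C4 with a charge of 0.29 e at the transition state.

That leaves the energies of the step. Barriers are counted from the separated molecules; unless something else is named they are given in free energy (harmonic, 1 M), in the gas phase, at ωB97M-V/def2-TZVP//B3LYP-D3(BJ)/def2-SVP. Of the frontier orbitals, the gap from the HOMO of partner A to the LUMO of partner B at B3LYP-D3(BJ)/def2-SVP, 4.3 eV, and the gap from the HOMO of partner B to the LUMO of partner A at B3LYP-D3(BJ)/def2-SVP, 4.3 eV, are about the same. Bending the two molecules into their saddle-point shapes has its price: the electronic distortion energy of partner B at B3LYP-D3(BJ)/def2-SVP in the gas phase, 22.0 kcal/mol, is larger than that of partner A, 10.3 kcal/mol. Against that price stands an electronic interaction energy of -25.6 kcal/mol between the two distorted partners at the transition state at B3LYP-D3(BJ)/def2-SVP in the gas phase. The step as a whole comes with a reaction energy in free energy (harmonic, 1 M) between the separate, relaxed molecules of the two sides at ωB97M-V/def2-TZVP//B3LYP-D3(BJ)/def2-SVP in the gas phase that comes to -22.3 kcal/mol. The climb appears as a barrier in electronic energy above the separated molecules at B3LYP-D3(BJ)/def2-SVP in the gas phase that comes to 6.8 kcal/mol. Next comes a barrier in free energy (harmonic, 1 M) above the separated molecules at ωB97M-V/def2-TZVP//B3LYP-D3(BJ)/def2-SVP in the gas phase that comes to 24.2 kcal/mol. The blind forecast of 30.0 kcal/mol for the barrier in free energy (harmonic, 1 M) above the separated molecules at ωB97M-V/def2-TZVP//B3LYP-D3(BJ)/def2-SVP in the gas phase lies 5.8 kcal/mol over the calculated value.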